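Notes to self on `Br[C:7]([O:5][CH2:8][CH:6]=[CH2:2])=[CH2:4]>>Br[C:7](=[O:5])[CH2:4][CH2:2][CH:6]=[CH2:8]`. Start with what is drawn. C7 carries the bromine, the ether oxygen O5 and a double bond to the terminal methylene C4. O5 is tied on its other side to the methylene C8, and C8 sits next to the vinyl pair C6 and C2, with C2 as the free methylene end. In short, the reactant `C=CCOC(=C)Br` is an ether with a bromovinyl group on one side of the oxygen and an allyl group on the other.

Reading across to the product `[CH2:8]=[CH:6][CH2:2][CH2:4][C:7](=[O:5])Br`: C4-C2 forms, joining the two methylene termini, and O5-C8 breaks. C7-O5 rises to a double bond, which leaves C7 as a carbonyl carbon still holding the bromine. C8-C6 rises to a double bond, while C4-C7 drops to a single bond and C6-C2 drops to a single bond. One bond made, one bond broken, four bonds changing their order, all in the same step. At the saddle point the reacting atoms C4, C7, O5, C8, C6 and C2 form a ring of six atoms, and the shape found for it is a boat.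

The saddle point and the minima on either side were optimised at B3LYP-D3(BJ)/def2-SVP in the gas phase; all other levels are single points on those structures. Convention for everything below: barriers are counted from the reactant at its lowest located minimum; unless something else is named they are given in electronic energy, in the gas phase, at B3LYP-D3(BJ)/def2-SVP.

Questions to keep open while reading the numbers. How high is the barrier at the geometry's own level? What does each of the other levels make of it? By how much does each differ from the geometry's own level, and in which direction?

Barriers, all six levels in a row: with the saddle point and the minima on both sides kept as optimised at B3LYP-D3(BJ)/def2-SVP, the barrier in electronic energy above the reactant at its lowest located minimum in the gas phase comes to 20.2 kcal/mol at B3LYP-D3(BJ)/def2-SVP, 20.6 kcal/mol at B3LYP/6-31G(d), 28.1 kcal/mol at M06-2X/def2-TZVP, 26.9 kcal/mol at ωB97M-V/def2-TZVP, 28.0 kcal/mol at ωB97X-D/def2-SVP and 26.5 kcal/mol at ωB97X-D/def2-TZVP.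

Reaction energies next. The geometry's own level has a reaction energy in electronic energy between the separate, relaxed molecules of the two sides at B3LYP-D3(BJ)/def2-SVP in the gas phase that comes to -31.2 kcal/mol. The single points bring a reaction energy in electronic energy between the separate, relaxed molecules of the two sides at B3LYP/6-31G(d)//B3LYP-D3(BJ)/def2-SVP in the gas phase that comes to -32.2 kcal/mol, then a reaction energy in electronic energy between the separate, relaxed molecules of the two sides at M06-2X/def2-TZVP//B3LYP-D3(BJ)/def2-SVP in the gas phase that comes to -27.7 kcal/mol. After that I have a reaction energy in electronic energy between the separate, relaxed molecules of the two sides at ωB97M-V/def2-TZVP//B3LYP-D3(BJ)/def2-SVP in the gas phase that comes to -29.9 kcal/mol. The last two entries are a reaction energy in electronic energy between the separate, relaxed molecules of the two sides at ωB97X-D/def2-SVP//B3LYP-D3(BJ)/def2-SVP in the gas phase that comes to -31.6 kcal/mol and a reaction energy in electronic energy between the separate, relaxed molecules of the two sides at ωB97X-D/def2-TZVP//B3LYP-D3(BJ)/def2-SVP in the gas phase that comes to -31.2 kcal/mol.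

Now the shifts in the barrier against the geometry's own level, same order of levels. Going from B3LYP-D3(BJ)/def2-SVP to B3LYP/6-31G(d)//B3LYP-D3(BJ)/def2-SVP, in electronic energy in the gas phase, moves the barrier, counted from the reactant at its lowest located minimum, by 0.4 kcal/mol, which counts as about the same. Going from B3LYP-D3(BJ)/def2-SVP to M06-2X/def2-TZVP//B3LYP-D3(BJ)/def2-SVP, in electronic energy in the gas phase, raises the barrier, counted from the reactant at its lowest located minimum, by 7.9 kcal/mol. Going from B3LYP-D3(BJ)/def2-SVP to ωB97M-V/def2-TZVP//B3LYP-D3(BJ)/def2-SVP, in electronic energy in the gas phase, raises the barrier, counted from the reactant at its lowest located minimum, by 6.8 kcal/mol. Going from B3LYP-D3(BJ)/def2-SVP to ωB97X-D/def2-SVP//B3LYP-D3(BJ)/def2-SVP, in electronic energy in the gas phase, raises the barrier, counted from the reactant at its lowest located minimum, by 7.8 kcal/mol. Going from B3LYP-D3(BJ)/def2-SVP to ωB97X-D/def2-TZVP//B3LYP-D3(BJ)/def2-SVP, in electronic energy in the gas phase, raises the barrier, counted from the reactant at its lowest located minimum, by 6.3 kcal/mol.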